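The forecaster in this case saw the structures, the bonds that change, the level, the medium and what was asked. It saw no energy, no length and no bond order of the calculation. The reaction as drawn is `C[C:9]#[C:5]C.Br[B:7](Br)[Br:3]>>C/[C:9](=[C:5](\C)[Br:3])[B:7](Br)Br`. As drawn, from left to right, this step is a haloboration of an alkyne, boron and the halogen adding to one side over four centres. Here partner A is `C[C:9]#[C:5]C`, which bears C5 and C9, and partner B is `Br[B:7](Br)[Br:3]`, which bears Br3 and B7. Each alkyne carbon carries one methyl group, so the two carbons are alike as drawn. Boron carries three bromine atoms on the left. Only Br3 moves, and the other two stay on B7 on the right. C9 and C5 stay joined, by a triple bond on the left and by a double bond on the right.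

From these structures the forecaster reasoned that one cyclic transition state would carry boron to C9 and Br3 to C5. The forecaster thought the methyl groups would make the pi bond a better donor toward the empty orbital on boron and would lower the barrier. It reasoned that a strong boron Lewis acid in a cyclic arrangement would point the same way. The forecaster reasoned that boron would accept electron density from the pi bond well before the bromine moved. The carbon-boron bond should then be well developed at the saddle point. The forecaster expected the forming carbon-boron distance to stay longer than a finished single bond, and it expected the carbon-bromine distance to stay longer still. The forecaster concluded that a developed carbon-boron bond and a bromine transfer only beginning would make the geometry central overall.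

The calculation now takes over, and energies are given in electronic energy at ωB97M-V/def2-TZVP//B3LYP-D3(BJ)/def2-SVP in the gas phase, unless something else is named, and a barrier is counted from the separated molecules. What the separate molecules offer each other is read from their frontier orbitals. The calculation places the HOMO of partner A at -6.8 eV at B3LYP-D3(BJ)/def2-SVP and the LUMO of partner B at -2.1 eV at B3LYP-D3(BJ)/def2-SVP. The other pairing rests on the HOMO of partner B at -7.9 eV at B3LYP-D3(BJ)/def2-SVP and the LUMO of partner A at 1.5 eV at B3LYP-D3(BJ)/def2-SVP. Of these two pairings, the gap from the HOMO of partner B to the LUMO of partner A at B3LYP-D3(BJ)/def2-SVP, 9.4 eV, is larger than the gap from the HOMO of partner A to the LUMO of partner B at B3LYP-D3(BJ)/def2-SVP, 4.7 eV.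

The energy of the encounter has its own parts. To take up their shapes at the saddle point the molecules pay a price, and the electronic distortion energy of partner B at B3LYP-D3(BJ)/def2-SVP in the gas phase, 27.5 kcal/mol, is larger than that of partner A, 21.6 kcal/mol. Against that price stands an electronic interaction energy of -45.5 kcal/mol between the two distorted partners at the transition state at B3LYP-D3(BJ)/def2-SVP in the gas phase. The climb itself comes out as a barrier of 3.5 kcal/mol in electronic energy above the separated molecules at B3LYP-D3(BJ)/def2-SVP in the gas phase. The second figure for it is a barrier of 5.5 kcal/mol in electronic energy above the separated molecules at ωB97M-V/def2-TZVP//B3LYP-D3(BJ)/def2-SVP in the gas phase. The blind forecast of 16.0 kcal/mol for the barrier in electronic energy above the separated molecules at ωB97M-V/def2-TZVP//B3LYP-D3(BJ)/def2-SVP in the gas phase lies 10.5 kcal/mol over the calculated value. Across the whole step the calculation gives a -17.4 kcal/mol reaction energy in electronic energy between the separate, relaxed molecules of the two sides at ωB97M-V/def2-TZVP//B3LYP-D3(BJ)/def2-SVP in the gas phase.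

The distances come next. For the bond between C9 and B7, the calculation finds C9-B7 measuring 1.56 Å at the product end of the path and C9-B7 measuring 1.67 Å at the transition state. The forecast of 1.85 Å for C9-B7 is 0.18 Å longer than the calculated value. The other forming bond shows C5-Br3 measuring 1.94 Å at the product end of the path and C5-Br3 measuring 2.69 Å at the transition state. On the carbon-bromine distance, the forecast of 2.55 Å for C5-Br3 is 0.14 Å shorter than the calculated value and counts as a hit. The bond that breaks has B7-Br3 measuring 1.91 Å at the reactant end of the path and B7-Br3 measuring 2.09 Å at the transition state.

For the look of the saddle point, the charges are IAO charges and the bond orders are of Wiberg's kind, in the IAO basis, at B3LYP-D3(BJ)/def2-SVP. Its electronic structure shows a bond order of 0.73 for C9-B7 at the transition state and a bond order of 0.18 for C5-Br3. Beside them stand a bond order of 0.85 for B7-Br3 and a bond order of 2.06 for C9-C5. Between the molecules, partner A has given up 0.41 e of charge at the transition state, and partner B has taken up 0.41 e of charge at the transition state. The path runs in two stages through a single transition state, with no minimum between them. As for the sequence, along the path C5-Br3 lags behind C9-B7, and along the path C5-Br3 and B7-Br3 change together. C9-B7 has covered 74% of the way to its product bond order at the transition state, and C5-Br3 has covered 19% of the way to its product bond order. For the bond that breaks, B7-Br3 has covered 33% of the way to its product bond order. On average the three forming and breaking bonds stand at 42% of their change in bond order. The blind forecast that the transition state would be central holds: the saddle point is central.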